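On the board you have `[CH2:6]=[CH:9][C@H:3]([O:5][C:1](=[CH2:7])OC)C(F)(F)F` and `[CH2:6]=[CH:9][C@@H:3](C)[O:5][C:1](=[CH2:7])OC`. Start with what you can read straight off them. In each, the oxygen O5 joins C1 to C3. C1 also carries a methoxy group and, through a double bond, the methylene end C7. C3 carries the alkene carbons C9 and C6, with C9 attached to C3, plus one further group. What differs between the two? That one group on C3: trifluoromethyl in the first member, methyl in the second. And where does it sit? Directly on an atom that loses a bond. In this step O5-C3 breaks and C7-C6 forms. C1-O5 and C3-C9 each rise to a double bond, while C7-C1 and C9-C6 each drop to a single bond. The reacting atoms form a ring of six atoms, a chair at the transition state.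

What might you make of that group from the structures alone? The forecaster reasoned that the allyl fragment C3-C9-C6 would take on positive character at the transition state, above all at C3. It reasoned that a methyl group on C3 would support that charge by donation and ease the bond cleavage. The forecaster expected a trifluoromethyl group to drain electron density from C3 and to destabilize the fragment. The forecaster concluded that the methyl member would have the clearly lower barrier, and it guessed a size for that gap.

What follows is electronic energy at ωB97M-V/def2-TZVP on geometries from B3LYP-D3(BJ)/def2-SVP in the gas phase wherever nothing else is named, with each barrier counted from the reactant at its lowest located minimum. The blind forecast that the methyl member would have the lower barrier holds: the barrier in electronic energy above the reactant at its lowest located minimum at ωB97M-V/def2-TZVP//B3LYP-D3(BJ)/def2-SVP in the gas phase for the trifluoromethyl member, 24.5 kcal/mol, is higher than that for the methyl member, 22.6 kcal/mol. On the size of the gap, the blind forecast of 4.0 kcal/mol for the gap by which the methyl member would lie below the other, both barriers taken in electronic energy above the reactant at its lowest located minimum at ωB97M-V/def2-TZVP//B3LYP-D3(BJ)/def2-SVP in the gas phase, came out 2.1 kcal/mol too large. How far apart do the two members stand? The barrier in electronic energy above the reactant at its lowest located minimum at ωB97M-V/def2-TZVP//B3LYP-D3(BJ)/def2-SVP in the gas phase of the methyl member lies 1.9 kcal/mol below that of the trifluoromethyl member.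

Now open up the two transition states. Bond orders are Wiberg bond orders in the IAO basis and charges are IAO charges, at B3LYP-D3(BJ)/def2-SVP. The group stands on C3. Take O5-C3 now, beginning with the charges at its two ends. What sits on the oxygen end? The charge on O5 at the transition state of the methyl member, -0.45 e, is more negative than that at the transition state of the trifluoromethyl member, -0.42 e. And on the carbon end? The charge on C3 at the transition state of the methyl member, 0.05 e, is more positive than that at the transition state of the trifluoromethyl member, -0.03 e. Turn to the other bond, C7-C6. At C7 the trifluoromethyl member shows C7 with a charge of -0.35 e at the transition state of the trifluoromethyl member, and the methyl member shows C7 with a charge of -0.37 e at the transition state of the methyl member.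

How far have these two bonds come? The two members are about the same in the mean share of their change in bond order that the two forming and breaking bonds have made and the charge on C6, all at the transition state. The transition state is early in both members. At the transition state of the methyl member, O5-C3 is further along than C7-C6. How evenly do the bonds change? The calculation finds that the synchronicity at the transition state of the trifluoromethyl member, 0.74, is larger than that at the transition state of the methyl member, 0.67. And where does the step end? The reaction energy in electronic energy between the separate, relaxed molecules of the two sides at ωB97M-V/def2-TZVP//B3LYP-D3(BJ)/def2-SVP in the gas phase for the methyl member, -36.2 kcal/mol, is higher than that for the trifluoromethyl member, -38.7 kcal/mol. Take one final look at the two barriers: the barrier in electronic energy above the reactant at its lowest located minimum at B3LYP-D3(BJ)/def2-SVP in the gas phase for the trifluoromethyl member, 19.4 kcal/mol, is higher than that for the methyl member, 17.8 kcal/mol.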